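`C[C:2]([C:8](O)=[O:6])=[C:1](O)O`

Let us start at the board with what the two reactions share. In both, a methyl group sits on C2, C1 carries two hydroxy groups, and C2 is joined on its other side to the carbonyl carbon C8, whose oxygen is O6. The step is `C[C:2]([C:8](O)=[O:6])=[C:1](O)O>>C[C:2]1=[C:8](O)[O:6][C:1]1(O)O` for the hydroxy member and `C[C:2]([C:8](N)=[O:6])=[C:1](O)O>>C[C:2]1=[C:8](N)[O:6][C:1]1(O)O` for the amino member. In each, C1-O6 forms, and the four atoms C1, C2, C8 and O6 close a ring. As drawn, C1-C2 drops to a single bond, C8-C2 rises to a double bond, and C8-O6 drops to a single bond.

What we change is the group on C8: a hydroxy group in `C[C:2]([C:8](=[O:6])O)=[C:1](O)O`, an amino group in `C[C:2]([C:8](N)=[O:6])=[C:1](O)O`. C8 is itself one of the four ring atoms. It takes no new bond, but two of its bonds change their order, and it is the direct neighbour of O6, the atom that attacks C1.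

We write our questions on the board. How high is the climb into a ring of four atoms? What does the exchange on C8 do to it? Where does the step end in each case?

Before we write any energy down, we fix the convention: what follows is electronic energy at ωB97M-V/def2-TZVP on geometries from B3LYP-D3(BJ)/def2-SVP in the gas phase wherever nothing else is named, with each barrier counted from the minimum at the reactant end of the path. For the climb, the calculation gives that the barrier in electronic energy above the minimum at the reactant end of the path at ωB97M-V/def2-TZVP//B3LYP-D3(BJ)/def2-SVP in the gas phase for the amino member, 53.2 kcal/mol, and that for the hydroxy member, 52.3 kcal/mol, are about the same. From one member to the other, the barrier in electronic energy above the minimum at the reactant end of the path at ωB97M-V/def2-TZVP//B3LYP-D3(BJ)/def2-SVP in the gas phase of the hydroxy member and that of the amino member lie 0.9 kcal/mol apart, which counts as about the same.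

Now we look at the saddle points themselves. For where they lie along the path, the calculation finds that the transition state is central in both members. The new bond joins O6 to C1, and we ask what these two atoms carry; here bond orders are Wiberg bond orders in the IAO basis and charges are IAO charges, at B3LYP-D3(BJ)/def2-SVP. By this measure, the two members are about the same in the charge on C1 and the charge on O6, all at the transition state.

That leaves the far end of the path, the ring `CC1=C(O)OC1(O)O` against the ring `CC1=C(N)OC1(O)O`. According to the calculation, the reaction energy in electronic energy between the minima at the two ends of the path at ωB97M-V/def2-TZVP//B3LYP-D3(BJ)/def2-SVP in the gas phase for the hydroxy member, 47.9 kcal/mol, is higher than that for the amino member, 45.5 kcal/mol.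

We close with the climb at the level of the geometries. There the calculation gives a barrier for the hydroxy member of 57.1 kcal/mol in electronic energy above the minimum at the reactant end of the path at B3LYP-D3(BJ)/def2-SVP in the gas phase. Beside it stands a barrier for the amino member of 57.7 kcal/mol in electronic energy above the minimum at the reactant end of the path at B3LYP-D3(BJ)/def2-SVP in the gas phase.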